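What sits on the reacting atoms in `C/[N+:4]([CH2-:3])=[CH:1]/[C:2](C)=O.CN(C)[CH:9]=[CH2:6]>>CN(C)[C@H:9]1[CH2:3][N:4](C)[C@H:1]([C:2](C)=O)[CH2:6]1`? C1 carries an acetyl group through C2 and is double-bonded to N4. N4 bears a methyl group and the formal positive charge. C3 is a methylene end with the formal negative charge. On the other molecule, C9 carries a dimethylamino group and C6 is a bare methylene end. Two bonds form, C1-C6 and C3-C9, and C1-N4 and C6-C9 each drop to a single bond. The product is drawn with a five-membered ring that holds one nitrogen.

The step drawn here, read from left to right, is a 1,3-dipolar cycloaddition of an azomethine ylide to an alkene.

What could be expected before any calculation? The forecaster reasoned that the acetyl group would pull electron density out of the dipole. It reasoned that the dimethylamino group would push density into the alkene. The forecaster judged that this pairing would be a good polarity match. The forecaster assumed that the dipole would be very reactive. It thought that the acetyl group would raise the barrier somewhat. The forecaster reasoned that losing the delocalised ylide would cost some energy, but it reasoned that trading two pi bonds for two sigma bonds would be strongly favourable. The forecaster concluded that the step would be strongly exothermic.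

Which saddle point is meant? The calculation has it endo, with the acetyl carbonyl group s-cis to the C1-N4 double bond. How high does it stand, and measured from what? What follows is electronic energy at ωB97M-V/def2-TZVP on geometries from B3LYP-D3(BJ)/def2-SVP in the gas phase, with each barrier counted from the separated molecules, wherever nothing else is named. The calculation arrives at a 12.3 kcal/mol barrier above the separated molecules, in electronic energy at ωB97M-V/def2-TZVP//B3LYP-D3(BJ)/def2-SVP in the gas phase. The blind forecast of 12.0 kcal/mol for the barrier in electronic energy above the separated molecules at ωB97M-V/def2-TZVP//B3LYP-D3(BJ)/def2-SVP in the gas phase was 0.3 kcal/mol too low, which counts as a hit.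

Is that bare number the whole answer? Zero-point energy is the vibrational energy that a molecule keeps even at absolute zero. Including it yields a 13.4 kcal/mol barrier above the separated molecules, in electronic energy with zero-point energy at ωB97M-V/def2-TZVP//B3LYP-D3(BJ)/def2-SVP in the gas phase. Enthalpy is the next kind to ask about, and here the step has a 12.9 kcal/mol barrier above the separated molecules, in enthalpy at ωB97M-V/def2-TZVP//B3LYP-D3(BJ)/def2-SVP in the gas phase. What of free energy? This kind brings a 25.5 kcal/mol barrier above the separated molecules, in free energy (harmonic, 1 atm) at ωB97M-V/def2-TZVP//B3LYP-D3(BJ)/def2-SVP in the gas phase.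

How much hangs on the low modes? Their separate treatment yields a 26.7 kcal/mol barrier above the separated molecules, in free energy (low modes after Grimme, 1 atm) at ωB97M-V/def2-TZVP//B3LYP-D3(BJ)/def2-SVP in the gas phase. And the standard state? The harmonic route now comes to a 23.6 kcal/mol barrier above the separated molecules, in free energy (harmonic, 1 M) at ωB97M-V/def2-TZVP//B3LYP-D3(BJ)/def2-SVP in the gas phase. The route through the low modes arrives at a 24.8 kcal/mol barrier above the separated molecules, in free energy (low modes after Grimme, 1 M) at ωB97M-V/def2-TZVP//B3LYP-D3(BJ)/def2-SVP in the gas phase.

Where does the step lead? The path has a reaction energy of -39.0 kcal/mol between the minima at the two ends of the path, in electronic energy at ωB97M-V/def2-TZVP//B3LYP-D3(BJ)/def2-SVP in the gas phase. The same two minima show a reaction energy of -29.3 kcal/mol between the minima at the two ends of the path, in electronic energy at B3LYP-D3(BJ)/def2-SVP in the gas phase. The step also has a reaction energy of -50.7 kcal/mol between the separate, relaxed molecules of the two sides, in electronic energy at ωB97M-V/def2-TZVP//B3LYP-D3(BJ)/def2-SVP in the gas phase. The blind forecast of -46.0 kcal/mol for the reaction energy in electronic energy between the separate, relaxed molecules of the two sides at ωB97M-V/def2-TZVP//B3LYP-D3(BJ)/def2-SVP in the gas phase was 4.7 kcal/mol too high.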